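`N[C:4](C[N:1]=[O:8])=[O:7]`

I start with the ring in which the bonds change. At the saddle point the reacting atoms C4, N1, O8 and O7 form a ring of four atoms. I read the step off the structures: `N[C:4](C[N:1]=[O:8])=[O:7]>>N[C:4]12C[N:1]1[O:8][O:7]2`. The reactant `N[C:4](=[O:7])C[N:1]=[O:8]` is an open chain. An amide carbon, C4, carries an amino group and the carbonyl oxygen O7. A methylene group links C4 to the nitroso nitrogen N1, which holds O8.

Now the changes. C4-N1 forms. O8-O7 forms. C4-O7 drops to a single bond. N1-O8 drops to a single bond. That gives `N[C:4]12C[N:1]1[O:8][O:7]2`, where C4 and N1 are shared by two small rings. I commit to that picture and move on.

The saddle point and the minima on both sides were optimised at B3LYP-D3(BJ)/def2-SVP. Every other level is a single point on those geometries. Before any energy I fix my convention: unless something else is named, an energy here is an electronic energy at B3LYP-D3(BJ)/def2-SVP in the gas phase, and a barrier is counted from the minimum at the reactant end of the path.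

What is open? How high is the climb to this four-atom ring? How much does the number move when the level changes? What does the dispersion term do to it?

Shifts come ahead of the barriers. I take the dispersion term at the start: at B3LYP-D3(BJ)/def2-SVP, in electronic energy, the D3(BJ) dispersion term moves the barrier, counted from the minimum at the reactant end of the path, by 0.5 kcal/mol, which counts as about the same. Then I change to the other level: going from B3LYP-D3(BJ)/def2-SVP to ωB97M-V/def2-TZVP//B3LYP-D3(BJ)/def2-SVP, in electronic energy in the gas phase, lowers the barrier, counted from the minimum at the reactant end of the path, by 2.4 kcal/mol.

Now the barriers themselves. The calculation gives a 99.9 kcal/mol barrier in electronic energy above the minimum at the reactant end of the path at B3LYP-D3(BJ)/def2-SVP in the gas phase. Next the calculation gives a 99.5 kcal/mol barrier in electronic energy above the minimum at the reactant end of the path at B3LYP/def2-SVP//B3LYP-D3(BJ)/def2-SVP in the gas phase. The third level yields a 97.5 kcal/mol barrier in electronic energy above the minimum at the reactant end of the path at ωB97M-V/def2-TZVP//B3LYP-D3(BJ)/def2-SVP in the gas phase.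

And where does the product end of the path lie? I go through the levels in the same order. The calculation gives a reaction energy of 96.5 kcal/mol in electronic energy between the minima at the two ends of the path at B3LYP-D3(BJ)/def2-SVP in the gas phase. Next comes a reaction energy of 96.1 kcal/mol in electronic energy between the minima at the two ends of the path at B3LYP/def2-SVP//B3LYP-D3(BJ)/def2-SVP in the gas phase. The third level yields a reaction energy of 91.0 kcal/mol in electronic energy between the minima at the two ends of the path at ωB97M-V/def2-TZVP//B3LYP-D3(BJ)/def2-SVP in the gas phase.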